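`NC(=O)CO[CH:1]=[O:7]>>NC(=O)CO[C-:1]=[OH+:7]`

As drawn, the reactant is a formate ester whose alkoxy part carries a methylene group and a primary amide. The formyl hydrogen changes its place from carbon to the carbonyl oxygen: C1-H1 breaks and O7-H1 forms. The product is drawn with a formal negative charge on the carbon and a formal positive charge on the oxygen that now bears hydrogen. The reacting atoms close a ring of three at the transition state.

Atom by atom, the IAO charge, at B3LYP-D3(BJ)/def2-SVP, in e at the reactant end of the path, then at the transition state, then at the product end: C1 0.40, 0.18, 0.10; H1 0.13, 0.35, 0.38; O7 -0.45, -0.50, -0.45.

C1 is the formyl carbon, held between the ester oxygen and the carbonyl oxygen, and the largest shift toward negative charge among the named atoms on the way to the transition state is C1's: 0.22 e.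

H1 is the one hydrogen on that carbon in the reactant, and the largest shift toward positive charge among the named atoms on the way to the transition state is H1's: 0.22 e.

Once more in the order reactant end of the path, transition state, product end, the bonds that change have these Wiberg orders (IAO basis, at B3LYP-D3(BJ)/def2-SVP): O7-H1 0.06, 0.33, 0.82; C1-H1 0.89, 0.51, 0.01; C1-O7 1.78, 1.56, 1.23.

Both bonds to H1 run from the same hydrogen to two atoms that are themselves joined, and none of the bonds that form or break is clearly ahead at the transition state: each has gone through 36% to 43% of its change in bond order.

In the mode that belongs to the single imaginary frequency of 1925i cm-1 at the transition state, O7-H1 has the largest share of the stretching of the two forming and breaking bonds: 74%.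

Reactant end of the path, transition state, product end: in that order, the sum of the Wiberg orders of the changing bonds that end at one atom: C1 (C1-H1 and C1-O7): 2.67, 2.07, 1.24, the transition state's neither the lowest nor the highest of the three by as much as 0.10; H1 (O7-H1 and C1-H1): 0.95, 0.84, 0.83, the transition state's neither the lowest nor the highest of the three by as much as 0.10.

For the passage of the formyl hydrogen from carbon to oxygen the calculation finds a 79.1 kcal/mol barrier in electronic energy above the minimum at the reactant end of the path at ωB97M-V/def2-TZVP//B3LYP-D3(BJ)/def2-SVP in the gas phase.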